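`[Cl:9][C:2][Cl:4].c1ccc([C:1]#[C:3]C2OCCO2)cc1`

How far along its path does the saddle point of this step lie, and where does that place stand among the steps of its class?

The answer starts at the reacting atoms, which are three carbons, each with its own groups as drawn. C2 carries two chlorine atoms, Cl9 and Cl4, and these are its only neighbours. C1 and C3 hold no hydrogen, and they are joined to each other by a triple bond. C1 carries a phenyl group. C3 carries a saturated cyclic acetal group, attached through the carbon that holds both of that group's oxygen atoms. This carbon also holds one hydrogen and stands next to the reacting atom C3. The ring of the acetal group has five members, three carbons and two oxygens, and the phenyl ring has six. The two ends of the triple bond therefore bear different groups. The reaction, with its labels, is `[Cl:9][C:2][Cl:4].c1ccc([C:1]#[C:3]C2OCCO2)cc1>>c1ccc([C:1]2=[C:3](C3OCCO3)[C@@:2]2([Cl:9])[Cl:4])cc1`. As drawn, from left to right, this step is an addition of a singlet carbene to an alkyne (a cyclopropene forms).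

The carbene is the molecule made up of C2 with its two chlorine atoms, and the alkyne is the molecule that holds C1 and C3. Two bonds form in this step: C2-C1 and C2-C3. Both new bonds start from the carbene carbon, and each ends at one of the two alkyne carbons. C1-C3 drops to a double bond. No bond breaks as drawn. The new ring of the product has three members. Its atoms are C1, C2 and C3. In the product, C2 has four neighbours: Cl9, Cl4, C1 and C3. The phenyl group stays on C1, and the acetal group stays on C3, with its five-membered ring drawn the same on both sides of the reaction. The product thus has a double bond in its new ring, with one of these groups at each end and the two chlorine atoms on the opposite ring carbon. A path runs from the saddle point down to both ends, and along it C2-C1 and C2-C3 each change their bond order. How far have these two bonds come at the saddle point, and how does that go with the reaction energy?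

At B3LYP-D3(BJ)/def2-SVP in the gas phase: electronic energies, counted from the complex of the two partners; a bond's progress is the share made of its change in Wiberg bond order between the path's two ends. The step has a barrier of 3.1 kcal/mol and a reaction energy of -70.3 kcal/mol. The saddle point has C2-C1 at 2.25 Å (bond order 0.24) and C2-C3 at 2.59 Å (bond order 0.21). There the two forming bonds have come 21% of their way on the mean; in its class, 83 steps computed alike, the median is 25% and eight of ten lie between 19% and 36%: this step lies inside that span. Of these steps the half with a reaction energy of -66.5 kcal/mol or under has its saddle points at a median of 25%, the other half at 28%: in this class the bonds have come less far at the saddle points of the more downhill steps; this step is of the more downhill half. The 116 classes computed alike, cut in three by their median reaction energies: in the most downhill third (-107.7 kcal/mol to -31.9 kcal/mol) the classes' saddle points lie at a median of 27%, in the middle third at 40%, in the third at the uphill end (-6.0 kcal/mol to +37.8 kcal/mol) at 51%; this step's class, at -66.5 kcal/mol, is of the first third; for related steps textbooks know this direction, the more downhill the earlier the saddle point, as the Hammond postulate. A next step of this step's class has 11 points to allow for around the class's median: eight of ten or more of its steps keep within that; less far the more downhill that next step is.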